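How do I follow this reaction bond by bond, from one side of the arrow to the other, you asked. Let us begin at the reactant end, with the two molecules as drawn: `O=c1o[cH:3][cH:7][cH:4][cH:1]1.CC[C:2](C=O)=[CH2:6]>>CC[C@@:2]1(C=O)[C@H:1]2C(=O)O[C@H:3]([CH:7]=[CH:4]2)[CH2:6]1`. The step drawn here, read from left to right, is a Diels-Alder reaction of a 2-pyrone with an alkene.

Take the pyrone and walk around it. Its ring holds six atoms, the ring oxygen and the carbonyl carbon among them. C3 is bonded to the ring oxygen, C1 is bonded to the carbonyl carbon, and C7 and C4 link those two, so the carbon chain reads C3, C7, C4, C1. Now the alkene. C2 carries an ethyl group and a formyl group, and C6 is a methylene end.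

Compare the two sides of the arrow. Two bonds form, C1-C2 and C3-C6. C2-C6 drops to a single bond. With the pyrone drawn in alternating bonds, C1-C4 and C7-C3 drop to single bonds, and C4-C7 rises to a double bond. The ester group of the pyrone stays in place as a bridge between C1 and C3. In the product, C2 bears the ethyl group, the formyl group, C1 and C6.

Two conventions hold from here on. The setting, unless another is named: electronic energy, B3LYP-D3(BJ)/def2-SVP, the gas phase, with a barrier measured from the complex of the two partners. The bond orders are of Wiberg's kind, in the IAO basis and the charges are IAO charges.

Keep your eye on two pairs of atoms, C3 with C6 and C1 with C2. The point at 26% of the stretch of the path in which the bonds change has an electronic energy at B3LYP-D3(BJ)/def2-SVP in the gas phase of 16.0 kcal/mol above the complex of the two partners, with 2.74 Å for C1-C2 (bond order 0.12), 2.11 Å for C3-C6 (0.33).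

Where does the transition state lie? The transition state lies at 34% of the stretch of the path in which the bonds change. The calculation gives this saddle point a barrier of 17.8 kcal/mol at B3LYP-D3(BJ)/def2-SVP in the gas phase, in electronic energy, above the complex of the two partners. Beside it stands a barrier of 21.5 kcal/mol at ωB97M-V/def2-TZVP//B3LYP-D3(BJ)/def2-SVP in the gas phase, in electronic energy, above the complex of the two partners.

How far have the bond changes come there? Judged by how far the bond changes have come at the transition state, 36% on average (under 40% early, over 60% late), the transition state is early; the per cent of the stretch says where it lies on the way, which is another measure.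

Which of the two new bonds has come further at that saddle point? C3-C6 is further along than C1-C2 at the transition state.

Do C3-C6 and C1-C2 change together or one after the other? Along the path C3-C6 changes before C1-C2. In numbers, C3-C6 reaches half of its change at 33% of the stretch of the path in which the bonds change, while C1-C2 reaches half of its change at 63% of that stretch. The path has a single stage.

Now return to the same two pairs, C1 with C2 and C3 with C6. The point at 75% of the stretch of the path in which the bonds change has an electronic energy at B3LYP-D3(BJ)/def2-SVP in the gas phase of 4.1 kcal/mol above the complex of the two partners, with 2.12 Å for C1-C2 (bond order 0.59), 1.57 Å for C3-C6 (0.93). The point at 75% of that stretch is not the path's end: its energy stands 20.6 kcal/mol above the minimum at the product end of the path. For the step as a whole, the calculation has a -16.5 kcal/mol reaction energy at B3LYP-D3(BJ)/def2-SVP in the gas phase, in electronic energy, between the minima at the two ends of the path. With the geometries unchanged, a better level, ωB97M-V/def2-TZVP, gives this step a reaction energy of -24.0 kcal/mol.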